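`O=[C:7]=[CH:3]F.Fc1cc(F)cc([CH:5]=[O:1])c1>>O=[C:7]1[C@@H:3](F)[C@H:5](c2cc(F)cc(F)c2)[O:1]1`

`CC(C)[CH:3]=[C:7]=O.Fc1cc(F)cc([CH:5]=[O:1])c1>>CC(C)[C@@H:3]1[C:7](=O)[O:1][C@H:5]1c1cc(F)cc(F)c1`

The pair shown is made of two reactions of a single class: from left to right as drawn, a [2+2] cycloaddition of a ketene with a carbonyl compound to a beta-lactone each time.

The single change between the two structures is the group on C3: a fluorine atom in the fluoro member, an isopropyl group in the isopropyl member. On the left-hand side of each reaction stand two separate molecules, a ketene and an aldehyde. The aldehyde is the same in both members: a benzaldehyde with two fluorine atoms on its ring, each meta to the ring carbon that bears C5. In the ketene, C3 is double-bonded to C7, and C7 is double-bonded to an oxygen atom. On the right-hand side of each reaction stands one molecule, a beta-lactone with a four-membered ring. That ring consists of C3, C5, O1 and C7.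

The right-hand side has two bonds that the left-hand side lacks. C3-C5 forms between the two carbon partners, and C7-O1 forms between the ketene carbon C7 and the aldehyde oxygen. C3-C7 drops to a single bond, and C5-O1 drops to a single bond.

The changed group is bonded directly to C3 on both sides, so it sits on an atom whose bonds change. On the left-hand side, C3 carries the group and one hydrogen atom; on the right-hand side, C3 is a ring carbon that carries the group and one hydrogen atom between C5 and C7. In the isopropyl member, the central carbon of the group is the atom on C3, and the two methyl groups stand further off.

Neither the kind of energy nor the level changes: each number is an electronic reaction energy at B3LYP-D3(BJ)/def2-SVP; the structures of reactants and products were optimised once, in the gas phase, and both media use them; one definition serves both members: right-hand side less left-hand side, taken between the separate, relaxed molecules of the two sides; lower means more negative or less positive, and a lower member is named only where the two differ by more than 1.0 kcal/mol.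

The fluoro member's reaction energy in the gas phase amounts to -40.0 kcal/mol, the isopropyl member's to -31.6 kcal/mol, so that the fluoro member lies 8.4 kcal/mol lower.

Taken in a conductor-like polarizable continuum model of toluene, the reaction energy is -40.2 kcal/mol in the fluoro member's case and -31.9 kcal/mol in the isopropyl member's; the two differ by 8.3 kcal/mol, with the fluoro member the lower.

The isopropyl member's reaction energy less the fluoro member's equals the energy of an exchange on paper, in which the isopropyl member's reaction runs forwards and the fluoro member's backwards.

The shifts from the gas phase to the conductor-like model of toluene are -0.2 kcal/mol (the fluoro member) and -0.3 kcal/mol (the isopropyl member); that takes the difference from +8.4 kcal/mol to +8.3 kcal/mol: a change of 0.1 kcal/mol.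

From 357 reactions of this class 461 pairs were formed and counted: by size, reaction energies shift by 0.2 kcal/mol in the median and differences change by 0.2 kcal/mol; eight in ten differences change by no more than 0.4 kcal/mol; of 393 pairs with a lower member in the gas phase, that member is still the lower in the conductor-like model of toluene in 387, the other one in none, and the call is too close in 6; that count includes this pair.

For a pair of the class that was not counted, carry the difference in the gas phase over unchanged; eight times out of ten the difference in the conductor-like model of toluene lies within 0.4 kcal/mol of that; the lower member stays the lower in 387 of 393 pairs that can be ranked; in this class one reaction energy alone shifts no more than a difference changes: 0.2 kcal/mol against 0.2 kcal/mol in the median; the 0.4 kcal/mol reflects how the differences scatter, not how accurate the continuum model is.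

The rule, applied to this pair, misses by 0.1 kcal/mol, within the 0.4 kcal/mol allowed; the ranking is the same both times: the fluoro member lies lower in the gas phase and in the conductor-like model of toluene.

How often such an estimate holds was counted on some computed cases of the class; for further cases it may hold less often.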